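`C[C:1](C)=[S+:2][O-:8].c1ccc([C:7]#[CH:6])nc1`

The ring of atoms in which the bonds change runs C1, S2, O8, C7, C6 and back to C1, five atoms in all, in the step `C[C:1](C)=[S+:2][O-:8].c1ccc([C:7]#[CH:6])nc1>>C[C:1]1(C)[S:2][O:8][C:7](c2ccccn2)=[CH:6]1`. As drawn, from left to right, this step is a 1,3-dipolar cycloaddition of a sulfine (a thiocarbonyl oxide) to an alkyne. In the left-hand partner, C1 carries two methyl groups and is doubly bonded to S2, which carries O8; S2 bears a formal positive charge and O8 a formal negative charge. In the right-hand partner, C6 and C7 are joined by a triple bond, C6 carries a hydrogen, and C7 carries a pyridine ring at the carbon next to its nitrogen. Two bonds form, C1-C6 and O8-C7. C1-S2 drops to a single bond, and C6-C7 drops to a double bond. How high is the saddle point of this step, and how far does the figure move with the kind of energy and with the zero of the count?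

Energies are given in electronic energy at ωB97M-V/def2-TZVP//B3LYP-D3(BJ)/def2-SVP in the gas phase, unless something else is named, and a barrier is counted from the separated molecules. The calculation assigns the step a barrier of 23.0 kcal/mol in electronic energy above the separated molecules at ωB97M-V/def2-TZVP//B3LYP-D3(BJ)/def2-SVP in the gas phase. With zero-point energy included, the step has a barrier of 23.7 kcal/mol in electronic energy with zero-point energy above the separated molecules at ωB97M-V/def2-TZVP//B3LYP-D3(BJ)/def2-SVP in the gas phase. The enthalpy scale gives a barrier of 23.3 kcal/mol in enthalpy above the separated molecules at ωB97M-V/def2-TZVP//B3LYP-D3(BJ)/def2-SVP in the gas phase. The free energy of activation is the difference in Gibbs free energy between the saddle point and the chosen starting state, the quantity that enters the rate constant of a step. The harmonic treatment gives a barrier of 36.2 kcal/mol in free energy (harmonic, 1 atm) above the separated molecules at ωB97M-V/def2-TZVP//B3LYP-D3(BJ)/def2-SVP in the gas phase. Handling the low modes after Grimme gives a barrier of 37.3 kcal/mol in free energy (low modes after Grimme, 1 atm) above the separated molecules at ωB97M-V/def2-TZVP//B3LYP-D3(BJ)/def2-SVP in the gas phase. A change of standard state brings a barrier of 34.3 kcal/mol in free energy (harmonic, 1 M) above the separated molecules at ωB97M-V/def2-TZVP//B3LYP-D3(BJ)/def2-SVP in the gas phase. The same change with the low modes after Grimme brings a barrier of 35.4 kcal/mol in free energy (low modes after Grimme, 1 M) above the separated molecules at ωB97M-V/def2-TZVP//B3LYP-D3(BJ)/def2-SVP in the gas phase.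

From where is the barrier counted? From a second zero the step shows a barrier of 28.9 kcal/mol in electronic energy above the complex of the two partners at ωB97M-V/def2-TZVP//B3LYP-D3(BJ)/def2-SVP in the gas phase. The same zero carries a barrier of 31.3 kcal/mol in free energy (harmonic, 1 atm) above the complex of the two partners at ωB97M-V/def2-TZVP//B3LYP-D3(BJ)/def2-SVP in the gas phase. How far apart do the two zeros lie? Counted from the complex of the two partners the barrier in electronic energy at B3LYP-D3(BJ)/def2-SVP in the gas phase is 9.1 kcal/mol higher than counted from the separated molecules. Keep basis-set superposition in mind: with a double-zeta basis, partners that sit close use each other's basis functions, so the complex and the saddle point both come out a few kcal/mol too low relative to the separated molecules.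

The path ends at `C[C:1]1(C)[CH:6]=[C:7](c2ccccn2)[O:8][S:2]1`, with a five-membered ring holding C1, S2, O8, C7 and C6. The step has a reaction energy in electronic energy between the minima at the two ends of the path at ωB97M-V/def2-TZVP//B3LYP-D3(BJ)/def2-SVP in the gas phase that comes to -42.0 kcal/mol. The path shows a reaction energy in electronic energy between the minima at the two ends of the path at B3LYP-D3(BJ)/def2-SVP in the gas phase that comes to -49.6 kcal/mol.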